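In `FC(F)[C:4]#[N+:5][S-:7].FC(F)(F)Oc1ccc([C:2]#[N:8])cc1>>FC(F)[c:4]1[n:5][s:7][c:2](-c2ccc(OC(F)(F)F)cc2)[n:8]1`, two bonds have to be made, C4-N8 and S7-C2, and no pair of bonded atoms has to come apart. The step drawn here, read from left to right, is a 1,3-dipolar cycloaddition of a nitrile sulfide to a nitrile. On the left stands the nitrile sulfide `FC(F)[C:4]#[N+:5][S-:7]`, a chain of the three atoms C4, N5 and S7, with a triple bond C4-N5, a formal positive charge on N5 and a formal negative charge on S7. The difluoromethyl group stands on C4, and S7 carries no substituent. Its partner is the benzonitrile `[N:8]#[C:2]c1ccc(OC(F)(F)F)cc1`: the cyano group, with its triple bond N8-C2, is attached through C2 to a benzene ring, and a trifluoromethoxy group stands para to it on that ring. N8 carries no substituent. The new bond C4-N8 joins the carbon of the nitrile sulfide to the nitrogen of the cyano group, and the new bond S7-C2 joins the sulfur of the nitrile sulfide to the carbon of the cyano group. On the right stands `FC(F)[c:4]1[n:5][s:7][c:2](-c2ccc(OC(F)(F)F)cc2)[n:8]1`, a neutral thiadiazole whose five-membered ring holds two carbons, two nitrogens and one sulfur. Its ring atoms run C4, N5, S7, C2, N8. C4-N5 and N8-C2, each drawn triple on the left, are ring bonds on the right, and the product carries no formal charges.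

Electronic energies in the gas phase are used throughout; one set of geometries, optimised at B3LYP-D3(BJ)/def2-SVP, serves both levels; by reaction energy is meant the difference between the separate, relaxed molecules of the two sides. For this step the calculation gives a reaction energy of -60.0 kcal/mol at B3LYP-D3(BJ)/def2-SVP and of -56.9 kcal/mol at B3LYP-D3(BJ)/def2-TZVP: the reaction energy shifts by +3.1 kcal/mol. Among the 61 steps counted for this class, the shift has a median of +3.3 kcal/mol, eight of ten from +2.6 kcal/mol to +4.0 kcal/mol; this step, one of those counted, lies inside that span. Given a further step of the class, the class's rule gives that step's reaction energy at B3LYP-D3(BJ)/def2-TZVP as the one at B3LYP-D3(BJ)/def2-SVP plus 3.3 kcal/mol, usually to within 0.7 kcal/mol (how far that span reaches from its median); such a margin covers the move from one level to the other and says nothing of the error left at the second. For this step the rule yields -60.0 kcal/mol plus 3.3 kcal/mol, that is -56.7 kcal/mol; the calculation at B3LYP-D3(BJ)/def2-TZVP has -56.9 kcal/mol; the two values lie 0.2 kcal/mol apart, inside the margin.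

How often such an estimate holds was counted on some computed cases of the class; for further cases it may hold less often.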